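The question is which bonds change in `[CH2:5]=[S+:8][O-:6].O=C/[CH:7]=[CH:2]/c1ccco1>>O=C[C@H:7]1[CH2:5][S:8][O:6][C@@H:2]1c1ccco1` and what barrier the step has. The alkene carbon C7 carries a formyl group, and C2, its partner in the double bond, carries a furan ring through the ring carbon next to the furan oxygen; each of the two also carries one hydrogen, and the alkene is drawn trans. In the other molecule, C5 is a methylene end doubly bonded to S8, which bears a formal positive charge and is joined to O6, which bears a formal negative charge. As drawn, from left to right, this step is a 1,3-dipolar cycloaddition of a sulfine (a thiocarbonyl oxide) to an alkene. Two bonds form, C5-C7 and O6-C2. C5-S8 drops to a single bond, and C7-C2 drops to a single bond. The product `O=C[C@H:7]1[CH2:5][S:8][O:6][C@@H:2]1c1ccco1` has a five-membered ring of C7, C5, S8, O6 and C2. The formal charges on S8 and O6 are absent from it, and C7 and C2 are stereocentres in it. No structure was relaxed in a solvent model: each such model acts on the gas-phase geometries as they are; barriers are told in electronic energy, at B3LYP-D3(BJ)/def2-SVP; a barrier is counted from the separated molecules. From the gas phase to a conductor-like polarizable continuum model of acetonitrile this step's barrier goes from 5.8 kcal/mol to 8.2 kcal/mol: a change of +2.4 kcal/mol. Among the steps counted for the class, 492 in all, the median of the shifts is +2.5 kcal/mol, and +1.2 kcal/mol to +3.6 kcal/mol is the span of eight in ten; this step belongs to those counted and lies within that span. With a further step of the class in view, add 2.5 kcal/mol to its barrier in the gas phase to estimate the one in the conductor-like model of acetonitrile, the margin being 1.3 kcal/mol, the farthest that the span runs from its median; no error of a continuum model is in that margin, only the spread of the shift; the margin of this class is larger than half of its median shift (1.3 kcal/mol against 2.5 kcal/mol): in eight of ten counted steps the barrier shifts the same way, by +1.2 kcal/mol at one end and +3.6 kcal/mol at the other. On the present step 5.8 kcal/mol plus 2.5 kcal/mol comes out at 8.3 kcal/mol; the barrier computed in the conductor-like model of acetonitrile is 8.2 kcal/mol; the gap, 0.1 kcal/mol, lies inside the margin; without the 2.5 kcal/mol of the rule the gap is 2.4 kcal/mol. A basis as small as def2-SVP describes oxidised sulfur poorly. On the same geometries the more reliable ωB97M-V/def2-TZVP gives this step a gas-phase barrier of 17.2 kcal/mol.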